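In `CC[C:8]([C-:6](S(C)(=O)=O)[N+:5](C)=[CH2:9])=[O:7]>>CC[C:8]1=[C:6](S(C)(=O)=O)[N:5](C)[CH2:9][O:7]1`, the one bond to be made is C9-O7, and the drawing breaks no bond. The step drawn here, read from left to right, is a ring closure of an acyl azomethine ylide to a 4-oxazoline. The reactant is an open chain with formal charges on two neighbouring atoms, a positive one on N5 and a negative one on C6. N5 bears a methyl group and is doubly bonded to the methylene carbon C9. C6 bears a methylsulfonyl group and is singly bonded to C8, the carbonyl carbon of a propanoyl group, whose oxygen is O7. In the product, the new C9-O7 bond closes a five-membered ring of O7, C8, C6, N5 and C9. N5-C9 drops to a single bond, C8-O7 drops to a single bond, and C6-C8 rises to a double bond. C9 is a methylene carbon between N5 and O7 in the ring. The product bears no formal charge, and its N5 is bonded to three carbons: C6, C9 and the methyl carbon. The geometries are those optimised in the gas phase, and a solvent model enters by single-point energies on them; all barriers rest on electronic energies from B3LYP-D3(BJ)/def2-SVP; barriers are heights above the reactant at its lowest located minimum. For this step the calculation gives a barrier of 2.0 kcal/mol in the gas phase and of 3.7 kcal/mol in a conductor-like polarizable continuum model of acetonitrile: the change of medium shifts the barrier by +1.7 kcal/mol. Looking at all 43 counted steps of this class, the barrier shifts by a median of +1.2 kcal/mol, in eight of ten steps by +0.4 kcal/mol to +2.0 kcal/mol; this step belongs to those counted and lies within that span. Where a further step of this class comes in, add 1.2 kcal/mol to its barrier in the gas phase to estimate the one in the conductor-like model of acetonitrile, plus or minus 0.8 kcal/mol (so far does the span reach from its median); what the margin covers is the shift's spread among the counted steps, not a model's error; with 0.8 kcal/mol of margin on 1.2 kcal/mol, eight cases of ten share the sign of the shift, while its size runs from +0.4 kcal/mol to +2.0 kcal/mol. Taking this step as the case, 2.0 kcal/mol plus 1.2 kcal/mol is 3.2 kcal/mol, while the conductor-like model of acetonitrile gives 3.7 kcal/mol, a distance of 0.5 kcal/mol, inside the margin; had nothing been added, 1.7 kcal/mol would lie between the two.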